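I start with the drawing: `CC/[CH:3]=[N+:8](/C)[O-:9].CC(=O)N[CH:7]=[CH2:4]>>CC[C@@H:3]1[N:8](C)[O:9][C@H:7](NC(C)=O)[CH2:4]1`. In the left-hand molecule, C3 carries an ethyl group and a hydrogen. Its neighbour N8 carries a methyl group and the formal positive charge. O9 sits on N8 and carries the formal negative charge. In the other molecule, C7 carries the acetamido group through its nitrogen, and C4 is the methylene end.

Now I count what has to change. C3-C4 forms. O9-C7 forms. That makes two new bonds. C3-N8 drops to a single bond, and C4-C7 drops to a single bond. The product has a ring of five atoms: C3, C4, C7, O9 and N8. The step drawn here, read from left to right, is a 1,3-dipolar cycloaddition of a nitrone to an alkene.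

The saddle point I work from is the exo one. I fix the geometries now: the saddle point and the minima on both sides were optimised at B3LYP-D3(BJ)/def2-SVP. Every other level is a single point on those geometries. That leaves three questions. How high is the barrier at the geometry's own level? What does each other level give for this same saddle point? How far does each value stand from the geometry's own?

I settle my terms: here the level is B3LYP-D3(BJ)/def2-SVP in the gas phase, energies are told in electronic energy and a barrier is measured from the separated molecules, save where something else is named. For the geometry's own level, the calculation finds an 8.1 kcal/mol barrier at B3LYP-D3(BJ)/def2-SVP in the gas phase, in electronic energy, above the separated molecules. I take the five single points name by name. The first gives a 7.9 kcal/mol barrier at B3LYP-D3(BJ)/6-31G(d)//B3LYP-D3(BJ)/def2-SVP in the gas phase, in electronic energy, above the separated molecules. The second yields a 7.2 kcal/mol barrier at PBE0-D3(BJ)/def2-SVP//B3LYP-D3(BJ)/def2-SVP in the gas phase, in electronic energy, above the separated molecules. The third brings an 11.6 kcal/mol barrier at PBE0-D3(BJ)/def2-TZVP//B3LYP-D3(BJ)/def2-SVP in the gas phase, in electronic energy, above the separated molecules. The fourth comes to a 10.7 kcal/mol barrier at ωB97X-D/def2-SVP//B3LYP-D3(BJ)/def2-SVP in the gas phase, in electronic energy, above the separated molecules. The fifth ends on a 15.5 kcal/mol barrier at ωB97X-D/def2-TZVP//B3LYP-D3(BJ)/def2-SVP in the gas phase, in electronic energy, above the separated molecules.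

Now the whole step, from one side of the arrow to the other. What does each level give for it? I keep the same order. The geometry's own level has a -29.8 kcal/mol reaction energy at B3LYP-D3(BJ)/def2-SVP in the gas phase, in electronic energy, between the separate, relaxed molecules of the two sides. The first single point gives a -31.7 kcal/mol reaction energy at B3LYP-D3(BJ)/6-31G(d)//B3LYP-D3(BJ)/def2-SVP in the gas phase, in electronic energy, between the separate, relaxed molecules of the two sides. The second yields a -36.9 kcal/mol reaction energy at PBE0-D3(BJ)/def2-SVP//B3LYP-D3(BJ)/def2-SVP in the gas phase, in electronic energy, between the separate, relaxed molecules of the two sides. The third brings a -31.9 kcal/mol reaction energy at PBE0-D3(BJ)/def2-TZVP//B3LYP-D3(BJ)/def2-SVP in the gas phase, in electronic energy, between the separate, relaxed molecules of the two sides. The fourth comes to a -37.1 kcal/mol reaction energy at ωB97X-D/def2-SVP//B3LYP-D3(BJ)/def2-SVP in the gas phase, in electronic energy, between the separate, relaxed molecules of the two sides. The fifth ends on a -31.0 kcal/mol reaction energy at ωB97X-D/def2-TZVP//B3LYP-D3(BJ)/def2-SVP in the gas phase, in electronic energy, between the separate, relaxed molecules of the two sides.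

One question is left: the distance of each barrier from the geometry's own value. I walk the same list again, one name at a time. For the first single point, going from B3LYP-D3(BJ)/def2-SVP to B3LYP-D3(BJ)/6-31G(d)//B3LYP-D3(BJ)/def2-SVP, in electronic energy in the gas phase, moves the barrier, counted from the separated molecules, by 0.2 kcal/mol: the two values count as about the same. For the second, going from B3LYP-D3(BJ)/def2-SVP to PBE0-D3(BJ)/def2-SVP//B3LYP-D3(BJ)/def2-SVP, in electronic energy in the gas phase, moves the barrier, counted from the separated molecules, by 0.9 kcal/mol: the two values count as about the same. For the third, going from B3LYP-D3(BJ)/def2-SVP to PBE0-D3(BJ)/def2-TZVP//B3LYP-D3(BJ)/def2-SVP, in electronic energy in the gas phase, raises the barrier, counted from the separated molecules, by 3.5 kcal/mol. For the fourth, going from B3LYP-D3(BJ)/def2-SVP to ωB97X-D/def2-SVP//B3LYP-D3(BJ)/def2-SVP, in electronic energy in the gas phase, raises the barrier, counted from the separated molecules, by 2.6 kcal/mol. For the fifth, going from B3LYP-D3(BJ)/def2-SVP to ωB97X-D/def2-TZVP//B3LYP-D3(BJ)/def2-SVP, in electronic energy in the gas phase, raises the barrier, counted from the separated molecules, by 7.4 kcal/mol.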